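Start with what you can read off `CC[C@H]1[C@H](C)[C@H:8]2[N:2]=[N:3][C@:1]1(C)[N:5]=[N:7]2` as drawn. C1 carries a methyl group and is bonded to the carbon with the ethyl group. C8 carries a hydrogen and is bonded to the carbon with the second methyl group. Two azo bridges join C1 and C8: N2 and N3 make up one, N5 and N7 the other.

What happens in this step? C1-N3 and N2-C8 break, and N2 and N3 leave as dinitrogen. The six-membered ring of `CC[C@@H]1[C:1](C)=[N:5][N:7]=[CH:8][C@H]1C` stays behind. In that ring C1-N5 and C8-N7 rise to double bonds, and N7-N5 drops to a single bond.

What would you predict from this? The forecaster reasoned that the departing bridge would trade a weak azo double bond for a very strong triple bond. It expected the remaining ring to gain conjugation between its two new carbon-nitrogen double bonds. Those two gains should make the step downhill. The forecaster judged the two breaking bonds to be the weakest in the cage. It assumed that the retro-cycloaddition would be thermally allowed. The main cost should be a partial stretching of those bonds before the new bonding pays it back. The methyl group on C1 should leave the barrier unraised, and the other alkyl groups should act as spectators.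

Now for the convention: barriers are counted from the reactant at its lowest located minimum; unless something else is named they are given in electronic energy, in the gas phase, at ωB97M-V/def2-TZVP//B3LYP-D3(BJ)/def2-SVP.

How high is the saddle point? The calculation gives a 13.1 kcal/mol barrier in electronic energy above the reactant at its lowest located minimum at ωB97M-V/def2-TZVP//B3LYP-D3(BJ)/def2-SVP in the gas phase. For this climb, the blind forecast of 12.0 kcal/mol for the barrier in electronic energy above the reactant at its lowest located minimum at ωB97M-V/def2-TZVP//B3LYP-D3(BJ)/def2-SVP in the gas phase lies 1.1 kcal/mol under the calculated value and counts as a hit.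

And the step as a whole? Its balance is a reaction energy in electronic energy between the separate, relaxed molecules of the two sides at ωB97M-V/def2-TZVP//B3LYP-D3(BJ)/def2-SVP in the gas phase that comes to -34.8 kcal/mol. The blind forecast of -52.0 kcal/mol for the reaction energy in electronic energy between the separate, relaxed molecules of the two sides at ωB97M-V/def2-TZVP//B3LYP-D3(BJ)/def2-SVP in the gas phase lies 17.2 kcal/mol under the calculated value.

Back to the saddle point, and to the kind of energy. Zero-point energy is the vibrational energy that a molecule keeps even in its lowest vibrational state. Include it and you have an 11.2 kcal/mol barrier in electronic energy with zero-point energy above the reactant at its lowest located minimum at ωB97M-V/def2-TZVP//B3LYP-D3(BJ)/def2-SVP in the gas phase. Next comes an 11.5 kcal/mol barrier in enthalpy above the reactant at its lowest located minimum at ωB97M-V/def2-TZVP//B3LYP-D3(BJ)/def2-SVP in the gas phase.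

What about free energy? The calculation arrives at an 11.0 kcal/mol barrier in free energy (harmonic, 1 atm) above the reactant at its lowest located minimum at ωB97M-V/def2-TZVP//B3LYP-D3(BJ)/def2-SVP in the gas phase. Change the standard state and you have an 11.0 kcal/mol barrier in free energy (harmonic, 1 M) above the reactant at its lowest located minimum at ωB97M-V/def2-TZVP//B3LYP-D3(BJ)/def2-SVP in the gas phase. Treat the low modes after Grimme and you get an 11.0 kcal/mol barrier in free energy (low modes after Grimme, 1 atm) above the reactant at its lowest located minimum at ωB97M-V/def2-TZVP//B3LYP-D3(BJ)/def2-SVP in the gas phase. With both changes in place, you reach an 11.0 kcal/mol barrier in free energy (low modes after Grimme, 1 M) above the reactant at its lowest located minimum at ωB97M-V/def2-TZVP//B3LYP-D3(BJ)/def2-SVP in the gas phase.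

Where does the count begin? The reactant here is a single molecule, and the path has a minimum of its own at the reactant end. Counted from that point, the calculation places the saddle point at a 13.1 kcal/mol barrier in electronic energy above the minimum at the reactant end of the path at ωB97M-V/def2-TZVP//B3LYP-D3(BJ)/def2-SVP in the gas phase.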